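How do I read this step from its structures, atom by atom, and what can I carry over to a further step of the same class?

Let us start from the drawing and from the groups on the reacting atoms: `C[N:6]=[C:3]=Nc1ccccc1Cl.C[C:1](=[O:9])[OH:4]>>C[NH:6]/[C:3](=N/c1ccccc1Cl)[O:9][C:1](C)=[O:4]`.

The step drawn here, read from left to right, is an addition of a carboxylic acid to a carbodiimide over a ring of six, giving the O-acylisourea.

On the left stands the carbodiimide `C[N:6]=[C:3]=Nc1ccccc1Cl`. Its central carbon, C3, carries only two nitrogens, each by a double bond. One of them, N6, bears a methyl group. The other bears a phenyl ring with a chlorine on the ring carbon next to the point of attachment.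

Beside it stands the acid `C[C:1](=[O:9])[OH:4]`, which is acetic acid. Its carbon C1 bears a methyl group, a doubly bonded oxygen, O9, and a singly bonded oxygen, O4. The hydrogen H4 sits on O4.

On the right stands one molecule, `C[NH:6]/[C:3](=N/c1ccccc1Cl)[O:9][C:1](C)=[O:4]`, which holds all the atoms of both molecules on the left. Two bonds are new on this side: N6-H4 and C3-O9. One bond is gone: O4-H4. H4 passes from O4 to N6.

Look next at the bonds between the heavy atoms. N6-C3 drops to a single bond. O9-C1 drops to a single bond. C1-O4 rises to a double bond. The oxygen drawn double in the acid is therefore the one that bridges C3 and C1 in the product, and the oxygen that held H4 is now the doubly bonded one. N6 now carries a methyl group, the former H4 and C3. C3 carries N6, O9 and, by a double bond, the nitrogen with the chlorinated ring.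

The geometries come from B3LYP-D3(BJ)/def2-SVP and stay the same at both levels; the energies are electronic, in the gas phase; each reaction energy is taken between the separate, relaxed molecules of the two sides.

From B3LYP-D3(BJ)/def2-SVP to B3LYP-D3(BJ)/def2-TZVP this step's reaction energy goes from -22.7 kcal/mol to -16.2 kcal/mol; that is a shift of +6.5 kcal/mol.

For this class (49 counted steps), shifts run from +6.1 kcal/mol to +7.3 kcal/mol in eight cases of ten, with a median of +6.5 kcal/mol; among those counted, this step lies inside that span.

On a further step of the class, the class's rule gives its reaction energy at B3LYP-D3(BJ)/def2-TZVP as the one at B3LYP-D3(BJ)/def2-SVP plus 6.5 kcal/mol; the margin is 0.8 kcal/mol (how far the span above reaches from its median); that margin is on the change of level alone.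

Worked on this step, -22.7 kcal/mol plus 6.5 kcal/mol makes -16.2 kcal/mol: the value at B3LYP-D3(BJ)/def2-TZVP, to the tenth.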